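On seeing `CC(C)/[CH:2]=[S+:6]/[O-:1].CN(C)C(=O)[CH:4]=[CH2:7]>>CC(C)[C@@H:2]1[S:6][O:1][C@H:4](C(=O)N(C)C)[CH2:7]1`, the forecaster reasoned that C2 would be the nucleophilic end of the three-atom unit. The step drawn here, read from left to right, is a 1,3-dipolar cycloaddition of a sulfine (a thiocarbonyl oxide) to an alkene. Partner A is `CC(C)/[CH:2]=[S+:6]/[O-:1]`, which bears O1, C2 and S6, and partner B is `[CH2:7]=[CH:4]C(=O)N(C)C`, which bears C4 and C7. C2 carries the isopropyl group, and C4 carries the dimethylamide group. Two bonds form, C2-C7 and O1-C4, and they close a five-membered ring of C2, S6, O1, C4 and C7.

Which end of partner B should receive C2? The forecaster reasoned that the dimethylamide group on C4 would make C7 the electrophilic end. It concluded that C2 and C7 would be the natural pair.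

Which new bond should be further along at the transition state? The forecaster expected C2-C7 to be the more advanced bond. It expected O1-C4 to lag, since the oxygen end should be less nucleophilic and would have to reach the substituted carbon C4. The forecaster expected a carbon-oxygen distance wider than the carbon-carbon distance.

How high should the barrier be? The forecaster judged the dimethylamide group a weaker electron acceptor than an ester or a nitrile. It judged the sulfine a soft dipole of low reactivity. The barrier should then stand somewhat above that of a strongly activated alkene.

Where on the path should the transition state lie? The forecaster pictured it roughly midway along the path. It reasoned that bond formation would be partial, while the rehybridization of both partners would be under way.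

What stands at the top of the path? The calculation finds a saddle point with a single imaginary frequency of 380i cm-1. Its shape is endo, and the amide carbonyl group is s-cis to the reacting double bond beside it.

How long are the new bonds there? The optimised structure has C2-C7 at 2.06 Å at the transition state. The forecast of 2.20 Å for C2-C7 was 0.14 Å too long, which counts as a hit.

The second new bond appears with O1-C4 at 2.36 Å. The forecast of 2.45 Å for O1-C4 was 0.09 Å too long, which counts as a hit. The finished ring has C2-C7 at 1.55 Å at the product end of the path and O1-C4 at 1.42 Å.

By bond order is meant the Wiberg bond order in the IAO basis, by charge the IAO charge, at B3LYP-D3(BJ)/def2-SVP. How far have the bonds come at the saddle point? The two new ones show a bond order of 0.48 for C2-C7 at the transition state and a bond order of 0.23 for O1-C4, with a synchronicity of 0.65 at the transition state. The bonds of the starting molecules stand at a bond order of 1.26 for C2-S6 at the transition state, a bond order of 1.46 for C7-C4 and a bond order of 1.18 for S6-O1. C2-C7 stands at 48% of its change in bond order, and O1-C4 stands at 23% of its change in bond order. On average the two forming bonds stand at 36% of their change in bond order. The blind forecast that the transition state would be central does not hold: this is an early transition state.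

How does the motion over the saddle point divide between the new bonds? Of the stretching of the two forming bonds in the imaginary mode, C2-C7 makes up 80%. The path has a single stage, and along the path C2-C7 changes before O1-C4.

Which pairing of frontier orbitals lies closer? The gap from the HOMO of partner A to the LUMO of partner B at B3LYP-D3(BJ)/def2-SVP, 5.6 eV, is larger than the gap from the HOMO of partner B to the LUMO of partner A at B3LYP-D3(BJ)/def2-SVP, 4.6 eV.

What does it cost to bring the partners into this shape? Unless something else is named, an energy here is an electronic energy at ωB97M-V/def2-TZVP on geometries from B3LYP-D3(BJ)/def2-SVP in the gas phase, and a barrier is counted from the complex of the two partners. For the cost itself, the electronic distortion energy of partner B at B3LYP-D3(BJ)/def2-SVP in the gas phase, 8.9 kcal/mol, is smaller than that of partner A, 15.9 kcal/mol. Set against this cost stands an electronic interaction energy of -24.4 kcal/mol between the two distorted partners at the transition state at B3LYP-D3(BJ)/def2-SVP in the gas phase.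

Where does the step end, and how high is it? The energy balance of the whole step is a -28.7 kcal/mol reaction energy in electronic energy between the minima at the two ends of the path at ωB97M-V/def2-TZVP//B3LYP-D3(BJ)/def2-SVP in the gas phase. The height of the step comes out as a barrier of 19.9 kcal/mol in electronic energy above the complex of the two partners at ωB97M-V/def2-TZVP//B3LYP-D3(BJ)/def2-SVP in the gas phase. The blind forecast of 17.0 kcal/mol for the barrier in electronic energy above the complex of the two partners at ωB97M-V/def2-TZVP//B3LYP-D3(BJ)/def2-SVP in the gas phase was 2.9 kcal/mol too low.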